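I begin with what the forecaster saw: `O=c1o[cH:1][cH:9][cH:4][cH:3]1.C[C:6](C)=[CH:7]C=O>>C[C:6]1(C)[C@H:1]2OC(=O)[C@H:3]([CH:4]=[CH:9]2)[C@@H:7]1C=O`. The forecaster thought the ring would act as a four-carbon diene, running from C3 through C4 and C9 to C1. It thought the double bond C6-C7 would be the other half of the step.

The step drawn here, read from left to right, is a Diels-Alder reaction of a 2-pyrone with an alkene. Partner A is `O=c1[cH:3][cH:4][cH:9][cH:1]o1`, which bears C1, C3, C4 and C9, and partner B is `C[C:6](C)=[CH:7]C=O`, which bears C6 and C7.

I read the drawing before going on. The ring of partner A has six atoms, one of them oxygen. C1 stands next to that ring oxygen. C3 stands next to the carbonyl carbon. C6 bears two methyl groups. C7 bears a hydrogen and the aldehyde group. Two bonds form, C1-C6 and C3-C7. C7-C6, C3-C4 and C9-C1 drop to single bonds, and C4-C9 gains double-bond character.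

Now the forecaster's geometry. The forecaster reasoned that a fully substituted carbon such as C6 would resist a new bond at the transition state. It expected C1-C6 to stay stretched and C3-C7 to be the short, well-formed bond. The forecaster reasoned that a well-formed C3-C7 and a barely begun C1-C6 would leave overall progress in the middle. It concluded that the transition state would be central.

Then the forecaster's barrier. The forecaster argued that the ring would have to give up its delocalized stabilization. It thought a trisubstituted double bond would be a reluctant partner. It expected the two methyl groups on C6 to press against the end of the diene. The forecaster reasoned that the s-cis shape would add repulsion between the aldehyde oxygen and the approaching ring. It expected all of these costs to show in the barrier.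

Now the calculation. I check the saddle point itself, which has a single imaginary frequency of 510i cm-1. The path runs in one stage.

I start with the bond at C3. The optimised structure has C3-C7 at 2.34 Å at the transition state. The forecast of 2.05 Å for C3-C7 was 0.29 Å too short.

I go to the other bond. The saddle point holds C1-C6 at 2.04 Å. For this bond, the forecast of 2.60 Å for C1-C6 was 0.56 Å too long. For scale, I note C3-C7 at 1.56 Å at the product end of the path and C1-C6 at 1.56 Å.

Next comes the bonding. The charges are IAO charges and the bond orders are of Wiberg's kind, in the IAO basis, at B3LYP-D3(BJ)/def2-SVP. How far have the two new bonds come? I read a C3-C7 bond order of 0.32 at the transition state and a C1-C6 bond order of 0.47. C3-C7 stands at 33% of its change in bond order. C1-C6 stands at 50% of its change in bond order. The two forming bonds have made 42% of their change in bond order on average. The blind forecast that the transition state would be central holds: the transition state is central. At the transition state, C1-C6 is further along than C3-C7.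

What happens inside the reacting frame? The ring of partner A shows a C4-C9 bond order of 1.51 at the transition state, a C3-C4 bond order of 1.36 and a C9-C1 bond order of 1.29. In partner B I find a C7-C6 bond order of 1.31.

Now I need energies. Here the level is ωB97M-V/def2-TZVP//B3LYP-D3(BJ)/def2-SVP in the gas phase, energies are told in electronic energy with zero-point energy and a barrier is measured from the separated molecules, save where something else is named.

Which orbitals meet? The gap from the HOMO of partner A to the LUMO of partner B at B3LYP-D3(BJ)/def2-SVP, 5.0 eV, and the gap from the HOMO of partner B to the LUMO of partner A at B3LYP-D3(BJ)/def2-SVP, 4.9 eV, are about the same.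

What does it take to bend the two partners into place? Partner A pays an electronic distortion energy of partner A of 25.0 kcal/mol at B3LYP-D3(BJ)/def2-SVP in the gas phase. Partner B pays an electronic distortion energy of partner B of 16.6 kcal/mol at B3LYP-D3(BJ)/def2-SVP in the gas phase. Against these stands an electronic interaction energy of -24.9 kcal/mol between the two distorted partners at the transition state at B3LYP-D3(BJ)/def2-SVP in the gas phase. The 25.0 kcal/mol of electronic energy to distort partner A, the 16.6 kcal/mol of electronic energy to distort partner B and the electronic interaction energy of -24.9 kcal/mol between them add up to the barrier of 16.7 kcal/mol in electronic energy above the separated molecules at B3LYP-D3(BJ)/def2-SVP in the gas phase.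

I look at the two ends of the step. They are separated by a reaction energy of -21.6 kcal/mol at ωB97M-V/def2-TZVP//B3LYP-D3(BJ)/def2-SVP in the gas phase, in electronic energy with zero-point energy, between the separate, relaxed molecules of the two sides.

One height remains. The calculation arrives at a barrier of 21.9 kcal/mol at ωB97M-V/def2-TZVP//B3LYP-D3(BJ)/def2-SVP in the gas phase, in electronic energy with zero-point energy, above the separated molecules. The blind forecast of 26.0 kcal/mol for the barrier in electronic energy with zero-point energy above the separated molecules at ωB97M-V/def2-TZVP//B3LYP-D3(BJ)/def2-SVP in the gas phase was 4.1 kcal/mol too high.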